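Notes on one pair, one change. The isobutyl member runs as `CC[C:8](=O)[O:9]/[CH:1]=[N:5]/CC(C)C>>CC[C:8](=O)[N:5](CC(C)C)[CH:1]=[O:9]`, and the tert-butyl member starts from `CC[C:8](=O)[O:9]/[CH:1]=[N:5]/C(C)(C)C`. In both, an acyl group with an ethyl chain on C8 sits on O9, and O9 is also bonded to C1, which carries one hydrogen and a double bond to N5. N5 holds the alkyl group, and that group is the one thing varied. As drawn, N5-C8 forms and O9-C8 breaks, so the acyl group moves from oxygen to nitrogen. C1-O9 rises to a double bond and C1-N5 drops to a single bond. The varied group therefore stands on an atom that gains a bond. In the isobutyl group a methylene carbon is attached to N5 and the branch point sits one carbon away from it. In the tert-butyl group the carbon attached to N5 is itself the branch point, with three methyl groups on it.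

The forecaster expected those three methyl groups to get in the way as N5 approaches C8. The isobutyl group should be able to turn its branched end away from the reacting atoms. The forecaster judged the two alkyl groups nearly equivalent electronically. It also expected the tert-butyl reactant to be somewhat destabilized already, which would offset part of the penalty. The forecaster concluded that the isobutyl member would have the lower barrier and put a figure on the gap.

Energies are given in electronic energy at ωB97M-V/def2-TZVP//B3LYP-D3(BJ)/def2-SVP in the gas phase and a barrier is counted from the reactant at its lowest located minimum, unless something else is named. On the direction of the effect, the blind forecast that the isobutyl member would have the lower barrier does not hold: the barrier in electronic energy above the reactant at its lowest located minimum at ωB97M-V/def2-TZVP//B3LYP-D3(BJ)/def2-SVP in the gas phase for the isobutyl member, 24.7 kcal/mol, is higher than that for the tert-butyl member, 23.2 kcal/mol. The blind forecast of 2.0 kcal/mol for the gap by which the isobutyl member would lie below the other, both barriers taken in electronic energy above the reactant at its lowest located minimum at ωB97M-V/def2-TZVP//B3LYP-D3(BJ)/def2-SVP in the gas phase, came out 3.5 kcal/mol too large. Put as the effect of the swap on N5, the barrier in electronic energy above the reactant at its lowest located minimum at ωB97M-V/def2-TZVP//B3LYP-D3(BJ)/def2-SVP in the gas phase of the tert-butyl member lies 1.5 kcal/mol below that of the isobutyl member.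

Now the transition state of each member. Two bonds are in play there: N5-C8, at the atom that carries the varied group, and O9-C8, the bond the acyl group leaves. Charges are IAO charges and bond orders are Wiberg bond orders in the IAO basis, at B3LYP-D3(BJ)/def2-SVP. Side by side at the saddle point, the two members are about the same in the mean share of their change in bond order that the two forming and breaking bonds have made, the charge on N5, the charge on O9, the charge on C8 and the synchronicity, all at the transition state. The transition state is central in both members. For the end of the step, with the acyl group on N5 beside the alkyl group, the reaction energy in electronic energy between the reactant and the product, each at its lowest located minimum at ωB97M-V/def2-TZVP//B3LYP-D3(BJ)/def2-SVP in the gas phase for the tert-butyl member, -8.0 kcal/mol, is higher than that for the isobutyl member, -14.3 kcal/mol. One more check on the barriers: the barrier in electronic energy above the reactant at its lowest located minimum at B3LYP-D3(BJ)/def2-SVP in the gas phase for the isobutyl member, 22.6 kcal/mol, is higher than that for the tert-butyl member, 21.5 kcal/mol.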